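`C[C:6]1=[CH:3][CH2:10][S:7](=O)(=O)[CH2:2][CH:9]=[C:4]1C(=O)C(F)(F)F`

Sulfur S7 carries two oxo groups and stands in a seven-membered ring between two methylene carbons, C2 and C10, in the step `C[C:6]1=[CH:3][CH2:10][S:7](=O)(=O)[CH2:2][CH:9]=[C:4]1C(=O)C(F)(F)F>>C/[C:6]([CH:3]=[CH2:10])=[C:4](\C(=O)C(F)(F)F)[CH:9]=[CH2:2].O=[S:7]=O`. The step drawn here, read from left to right, is a cheletropic loss of sulfur dioxide from a 2,7-dihydrothiepine 1,1-dioxide to a hexa-1,3,5-triene whose middle double bond is cis along the chain. In the triene that forms, the chain runs cis through the middle double bond, so the two other groups on that bond, one of them a methyl group, stand cis to each other; whether the bond is labelled E or Z depends only on the priority ranks of its groups.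

What stands next to those two methylene carbons? C10 is bonded to C3, a ring carbon with one hydrogen, and C3 is double-bonded to C6, which bears the methyl group. C2 is bonded to C9, also a ring carbon with one hydrogen, and C9 is double-bonded to C4, which bears the trifluoroacetyl group. C4 and C6 are joined by a single bond.

Which bonds break? There are two, C10-S7 and C2-S7, and the sulfur leaves with its two oxygen atoms as `O=S=O`.

What happens among the carbons of the ring? C10-C3 rises to a double bond, and so does C9-C2. C3-C6 drops to a single bond, and so does C4-C9. C6-C4 rises to a double bond.

What is new in the organic product? `[CH2:10]=[CH:3]/[C:6](C)=[C:4](\[CH:9]=[CH2:2])C(=O)C(F)(F)F` is an open chain that holds no sulfur. C10 and C2 are methylene ends of that chain, each bonded to one carbon. The new double bond C6-C4 has the methyl group and one vinyl group on C6, and the trifluoroacetyl group and the other vinyl group on C4.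

The geometries come from B3LYP-D3(BJ)/def2-SVP; the barriers, electronic energies in the gas phase, count from the reactant at its lowest located minimum. +1.5 kcal/mol: by so much this step's barrier moves from B3LYP/def2-SVP, 21.0 kcal/mol, to B3LYP-D3(BJ)/def2-SVP, 22.5 kcal/mol. In its class, 109 steps computed alike, the same change comes to +1.6 kcal/mol in the median and to between +0.8 kcal/mol and +1.8 kcal/mol in eight of ten: this step lies inside that span. To estimate the barrier at B3LYP-D3(BJ)/def2-SVP of a next step computed alike, take its barrier at B3LYP/def2-SVP, add the median of the class and keep 0.8 kcal/mol as allowance; eight of ten or more of the counted steps lay inside. Taken as it is, this step's barrier at B3LYP/def2-SVP misses the one at B3LYP-D3(BJ)/def2-SVP by 1.5 kcal/mol; the sum with the median, 22.6 kcal/mol, is 0.1 kcal/mol off, within the allowance. This step is itself among the 109 steps counted. This step's barrier is better taken from ωB97M-V/def2-TZVP, which on the same geometries gives 39.5 kcal/mol.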